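How far along its path does the saddle point of this step lie, and does the step go with others of its kind?

Start with the bonds to be made and broken, and name them by the labels in the reaction as drawn: `COC(=O)[CH:7]=[N+:5]=[N-:6].FC(F)(F)[C:2]#[N:1]>>COC(=O)[C@@H:7]1[N:5]=[N:6][N:1]=[C:2]1C(F)(F)F`. As drawn, from left to right, this step is a 1,3-dipolar cycloaddition of a diazo compound to a nitrile.

Two bonds form: C7-C2 and N6-N1. No bond breaks outright, and both molecules stay whole as they join. C7-N5 drops to a single bond. C2-N1 drops to a double bond. N5-N6 is drawn as a double bond on both sides of the arrow.

Now take the molecules one at a time. The diazo compound `COC(=O)[CH:7]=[N+:5]=[N-:6]` brings a chain of three reacting atoms: C7, N5 and N6. C7 carries a hydrogen and the methyl ester group, whose carbonyl carbon is bonded directly to C7. N5, in the middle of the chain, bears the positive formal charge, and N6, at its end, bears the negative one. The nitrile `[N:1]#[C:2]C(F)(F)F` brings two reacting atoms, C2 and N1, joined by a triple bond. C2 carries the trifluoromethyl group with its three fluorines, and N1 stands at the end of the molecule with nothing further attached.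

So the substituents stand on the two carbons alone: the ester group on C7 and the trifluoromethyl group on C2. The three nitrogens N5, N6 and N1 carry none.

Follow the atoms into the product `COC(=O)[C@@H:7]1[N:5]=[N:6][N:1]=[C:2]1C(F)(F)F`. It is a neutral five-membered ring that runs C7, N5, N6, N1, C2 and back to C7. C7 is now a saturated carbon with its hydrogen and ester group, drawn with a defined configuration. C2 holds the trifluoromethyl group and a double bond to N1. The new C7-C2 bond therefore joins the carbon with the ester group directly to the carbon with the trifluoromethyl group.

At the saddle point the reacting atoms form a ring of five atoms, and the ester's carbonyl group there is s-cis to the reacting C7-N5 double bond. What remains to ask is how far C7-C2 and N6-N1 have come at that point, and where this step stands among its like.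

Counted from the complex of the two partners, the energies are electronic, at B3LYP-D3(BJ)/def2-SVP in the gas phase; how far a bond has come is measured by the share made of its change in Wiberg bond order from end to end of the path. 18.0 kcal/mol is the barrier, -3.3 kcal/mol the reaction energy. The saddle point in numbers: C7-C2 1.96 Å (bond order 0.46) and N6-N1 2.30 Å (bond order 0.27). On the mean the two forming bonds have come 37% of their way at the saddle point; the 53 steps of its class computed alike show a median of 33%, eight of ten between 28% and 37%: this step lies at the upper edge of that span, within a point of its end. Cut in two at their median reaction energy, -10.0 kcal/mol, these steps part so: the more downhill half has its saddle points at a median of 31%, the other half at 36%: in this class the bonds have come less far at the saddle points of the more downhill steps; this step is of the less downhill half. Three classes computed alike, in the order of their median reaction energies, each with that median and with the median of how far the bonds have come at its saddle points: 126 steps of the kind a 1,3-dipolar cycloaddition of an azomethine imine to an alkene: -37.4 kcal/mol, 31%; 97 steps of the kind a [3,3]-sigmatropic rearrangement of an allylic imidate to an amide (the Overman type): -19.2 kcal/mol, 45%; this step's own class, 53 steps: -10.0 kcal/mol, 33%. Over the steps of this step's class the bond in C7-C2's place is the further along at the saddle point in 55 of every 100, the one in N6-N1's place in 0; in 45 the two are level or no call can be made; in this step C7-C2 is the further along. Within 5 points of the median of this step's class: there lie eight of ten or more of its steps, and so much a next step of the class has to allow for; less far the more downhill that next step is.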